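The reaction as drawn is `C[Se@@:6](=[O:9])[CH2:1]/[CH:4]=[CH:8]/c1cccc([N+](=O)[O-])c1>>C[Se:6][O:9][C@@H:8](c1cccc([N+](=O)[O-])c1)[CH:4]=[CH2:1]`. On the left, Se6 carries a methyl group and the oxygen O9, and it is bonded to the methylene carbon C1. C1 is attached to C4, and C4 is double-bonded to C8, which bears a phenyl ring with a nitro group in the meta position. On the right, O9 sits between Se6 and C8, and C1 has become a terminal methylene end. As drawn, from left to right, this step is a [2,3]-sigmatropic rearrangement of an allylic sulfoxide or selenoxide (the Mislow-Evans type). Comparing the two sides, C8-O9 forms, C1-Se6 breaks, C4-C1 rises to a double bond, C8-C4 drops to a single bond and Se6-O9 drops to a single bond. At the transition state the reacting atoms form a ring of five atoms.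

The forecaster reasoned that the carbon-selenium bond would be long and weak. It also reasoned that the polarised selenium-oxygen bond would leave the oxygen nucleophilic. Losing the conjugation between the alkene and the nitroaryl ring was expected to add slightly to the barrier. The forecaster thought that the nitro group would make C8 somewhat more electrophilic and partly offset that cost. For the overall energy, the forecaster argued that the strong new carbon-oxygen bond would outweigh the lost carbon-selenium bond. The loss of the polar selenium-oxygen double bond and of the styrene-type conjugation should pull back against that gain. The covalent product was thought to be favoured over the zwitterionic selenoxide. The forecaster concluded that the step would run downhill.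

How high is the climb, then? The setting, unless another is named: electronic energy, ωB97M-V/def2-TZVP//B3LYP-D3(BJ)/def2-SVP, the gas phase, with a barrier measured from the minimum at the reactant end of the path. The calculation finds a barrier of 16.1 kcal/mol above the minimum at the reactant end of the path, in electronic energy at ωB97M-V/def2-TZVP//B3LYP-D3(BJ)/def2-SVP in the gas phase. The blind forecast of 14.0 kcal/mol for the barrier in electronic energy above the minimum at the reactant end of the path at ωB97M-V/def2-TZVP//B3LYP-D3(BJ)/def2-SVP in the gas phase lies 2.1 kcal/mol under the calculated value.

That figure is only one way of quoting this saddle point. The first correction to the bare energy yields a barrier of 15.6 kcal/mol above the minimum at the reactant end of the path, in electronic energy with zero-point energy at ωB97M-V/def2-TZVP//B3LYP-D3(BJ)/def2-SVP in the gas phase. The next kind of energy yields a barrier of 15.2 kcal/mol above the minimum at the reactant end of the path, in enthalpy at ωB97M-V/def2-TZVP//B3LYP-D3(BJ)/def2-SVP in the gas phase. Thermal treatment of the vibrations then leads to a barrier of 16.1 kcal/mol above the minimum at the reactant end of the path, in free energy (harmonic, 1 atm) at ωB97M-V/def2-TZVP//B3LYP-D3(BJ)/def2-SVP in the gas phase. Handling the low modes separately leads to a barrier of 15.9 kcal/mol above the minimum at the reactant end of the path, in free energy (low modes after Grimme, 1 atm) at ωB97M-V/def2-TZVP//B3LYP-D3(BJ)/def2-SVP in the gas phase.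

The standard state of a free energy for a dissolved species is the reference concentration at which that free energy is quoted, in place of the reference pressure used for a gas. With this change of reference, the harmonic treatment comes to a barrier of 16.1 kcal/mol above the minimum at the reactant end of the path, in free energy (harmonic, 1 M) at ωB97M-V/def2-TZVP//B3LYP-D3(BJ)/def2-SVP in the gas phase. The low-mode treatment comes to a barrier of 15.9 kcal/mol above the minimum at the reactant end of the path, in free energy (low modes after Grimme, 1 M) at ωB97M-V/def2-TZVP//B3LYP-D3(BJ)/def2-SVP in the gas phase.

The choice of method can be varied while the structures stay fixed. On the geometries optimised at B3LYP-D3(BJ)/def2-SVP, the saddle point's and those of the minima on both sides, the barrier in electronic energy above the minimum at the reactant end of the path in the gas phase comes to 8.2 kcal/mol at B3LYP-D3(BJ)/def2-SVP, 9.8 kcal/mol at B3LYP/6-31G(d), 13.8 kcal/mol at M06-2X/6-31G(d) and 16.1 kcal/mol at ωB97M-V/def2-TZVP. With B3LYP-D3(BJ)/def2-SVP as the reference, B3LYP/6-31G(d)//B3LYP-D3(BJ)/def2-SVP gives a barrier, counted from the minimum at the reactant end of the path, that is 1.6 kcal/mol higher, in electronic energy in the gas phase. With B3LYP-D3(BJ)/def2-SVP as the reference, M06-2X/6-31G(d)//B3LYP-D3(BJ)/def2-SVP gives a barrier, counted from the minimum at the reactant end of the path, that is 5.6 kcal/mol higher, in electronic energy in the gas phase.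

The step leads to the product side of the path. The calculation reaches a reaction energy that comes to -12.1 kcal/mol between the minima at the two ends of the path, in electronic energy at ωB97M-V/def2-TZVP//B3LYP-D3(BJ)/def2-SVP in the gas phase. The geometry's own method reaches a reaction energy that comes to -13.4 kcal/mol between the minima at the two ends of the path, in electronic energy at B3LYP-D3(BJ)/def2-SVP in the gas phase. The blind forecast of -10.0 kcal/mol for the reaction energy in electronic energy between the minima at the two ends of the path at ωB97M-V/def2-TZVP//B3LYP-D3(BJ)/def2-SVP in the gas phase lies 2.1 kcal/mol over the calculated value.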